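Start with what sits where, in `CC(C)(C)[C:9]1=[CH:7]C[CH:5]=[CH:2]1.FC(F)[CH:8]=[O:6]>>CC(C)(C)[C:9]1=[CH:2][C@@H:5]2C[C@H:7]1[O:6][C@@H:8]2C(F)F`. The five-membered ring carries a tert-butyl group on C9, and C9 is bonded to both C7 and C2. A ring methylene links C7 to C5, and these two carbons are the ends that take new bonds. In the aldehyde, C8 carries a difluoromethyl group and its double bond to O6. Two bonds form: C5-C8 and C7-O6. C2-C9 rises to a double bond, while C5-C2, C9-C7 and C8-O6 each drop to a single bond.

As drawn, from left to right, this step is a hetero-Diels-Alder reaction of a diene with a heterodienophile.

From the structures one would expect the carbonyl to be a reluctant partner, since its pi bond should be strong. The forecaster reasoned that the difluoromethyl group would lower the acceptor orbital of the carbonyl. The forecaster thought that the tert-butyl group would enrich the diene only mildly. The barrier should then lie below that of a plain aliphatic aldehyde. For the reaction energy the forecaster reasoned that swapping two pi bonds for two sigma bonds would release less than an all-carbon case. The carbonyl pi bond was expected to be the costly one to give up. The lost conjugation of the diene should reduce the gain as well. It expected the step to release energy all the same.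

For the energies, here the level is ωB97M-V/def2-TZVP//B3LYP-D3(BJ)/def2-SVP in the gas phase, energies are told in electronic energy and a barrier is measured from the separated molecules, save where something else is named. The calculation finds a barrier that comes to 12.3 kcal/mol above the separated molecules, in electronic energy at ωB97M-V/def2-TZVP//B3LYP-D3(BJ)/def2-SVP in the gas phase. The blind forecast of 20.0 kcal/mol for the barrier in electronic energy above the separated molecules at ωB97M-V/def2-TZVP//B3LYP-D3(BJ)/def2-SVP in the gas phase proved 7.7 kcal/mol too high.

Now the same saddle point in other kinds of energy. Zero-point energy comes next, and the step has a barrier that comes to 14.6 kcal/mol above the separated molecules, in electronic energy with zero-point energy at ωB97M-V/def2-TZVP//B3LYP-D3(BJ)/def2-SVP in the gas phase. Enthalpy brings a barrier that comes to 13.7 kcal/mol above the separated molecules, in enthalpy at ωB97M-V/def2-TZVP//B3LYP-D3(BJ)/def2-SVP in the gas phase. Free energy gives a barrier that comes to 28.2 kcal/mol above the separated molecules, in free energy (harmonic, 1 atm) at ωB97M-V/def2-TZVP//B3LYP-D3(BJ)/def2-SVP in the gas phase.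

Note for later: low modes after Grimme means that each vibration's entropy lies between that of a harmonic oscillator and that of a free rotor, the softer the vibration the closer to the rotor, while zero-point energy and enthalpy stay harmonic.

That treatment yields a barrier that comes to 28.8 kcal/mol above the separated molecules, in free energy (low modes after Grimme, 1 atm) at ωB97M-V/def2-TZVP//B3LYP-D3(BJ)/def2-SVP in the gas phase. The standard state comes next, and the low-mode treatment ends at a barrier that comes to 26.9 kcal/mol above the separated molecules, in free energy (low modes after Grimme, 1 M) at ωB97M-V/def2-TZVP//B3LYP-D3(BJ)/def2-SVP in the gas phase.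

Turning to the level of theory, level after level on the same structures (the saddle point and the minima on both sides, from B3LYP-D3(BJ)/def2-SVP), the barrier in electronic energy above the separated molecules in the gas phase reads 7.5 kcal/mol at B3LYP-D3(BJ)/def2-SVP, 11.4 kcal/mol at M06-2X/6-311+G(d,p), 13.2 kcal/mol at M06-2X/def2-TZVP, 4.8 kcal/mol at PBE0-D3(BJ)/def2-SVP and 12.3 kcal/mol at ωB97M-V/def2-TZVP.

Continuum solvent comes in at the end. At B3LYP-D3(BJ)/def2-SVP, in electronic energy, the SMD (solvation model based on density) continuum model of acetonitrile in place of the gas phase moves the barrier, counted from the separated molecules, by 0.2 kcal/mol: the two values count as about the same.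

Now where the step leads. The path has a reaction energy of -15.3 kcal/mol between the minima at the two ends of the path, in electronic energy at ωB97M-V/def2-TZVP//B3LYP-D3(BJ)/def2-SVP in the gas phase. The two sides have a reaction energy of -20.7 kcal/mol between the separate, relaxed molecules of the two sides, in electronic energy at ωB97M-V/def2-TZVP//B3LYP-D3(BJ)/def2-SVP in the gas phase. The blind forecast of -14.0 kcal/mol for the reaction energy in electronic energy between the separate, relaxed molecules of the two sides at ωB97M-V/def2-TZVP//B3LYP-D3(BJ)/def2-SVP in the gas phase proved 6.7 kcal/mol too high.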